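`CCC(CC)[S@@H+:1][SiH2-:8]>>CCC(CC)[S:1][SiH3:8]`

`Clc1ccc(C(c2ccc(Cl)cc2)[S@H+:1][SiH2-:8])cc1>>Clc1ccc(C(c2ccc(Cl)cc2)[S:1][SiH3:8])cc1`

One class holds both reactions shown: taken from left to right as drawn, either one is a shift of a hydrogen from sulfur to silicon in the Lewis adduct of a silylene with a single thiol molecule, the second half of the insertion into the S-H bond, computed in the gas phase.

Same in both: the reacting core of sulfur S1, silicon Si8 and hydrogen H1, with one carbon substituent on S1. On the left-hand side of the ethyl member and of the 4-chlorophenyl member alike, S1 carries a formal positive charge and has three neighbours: that carbon, H1 and Si8. Si8 carries a formal negative charge and has two hydrogens of its own. On the right-hand side stands a neutral molecule: S1 has two neighbours, the carbon and Si8, and Si8 has three hydrogens, the former H1 among them. The right-hand side has the new Si8-H1 bond, and the S1-H1 bond is lost. Both formal charges are gone as well.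

Now the changed group. The ethyl member has two ethyl groups, and the 4-chlorophenyl member has two 4-chlorophenyl groups. Each pair stands on the carbon bonded to S1. That carbon is next to a reacting atom, and the groups begin one atom further off, on neither S1 nor Si8. In each 4-chlorophenyl group the chlorine stands at the para position of the ring, further off again. The groups have this same place on the left-hand and right-hand sides.

Neither kind of energy has structures of its own: structures and harmonic frequencies are those of B3LYP-D3(BJ)/def2-SVP; a difference of 1.0 kcal/mol or less is too close to call; above that, the lower reaction energy is the more negative or less positive one; both reaction energies are defined alike: the difference between the reactant and the product, each at its lowest located minimum, with the left-hand side subtracted; neither the level nor the medium changes: each number is a reaction energy at B3LYP-D3(BJ)/def2-SVP in the gas phase; in the free energies the temperature is 298.15 K and each molecule is an ideal gas at 1 atm.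

In electronic energy the reaction energy of the ethyl member is -42.8 kcal/mol and that of the 4-chlorophenyl member -45.0 kcal/mol; the difference comes to 2.2 kcal/mol, and the lower value belongs to the 4-chlorophenyl member.

In free energy the ethyl member shows a reaction energy of -42.1 kcal/mol, the 4-chlorophenyl member one of -43.0 kcal/mol; the two differ by 0.9 kcal/mol: too close to call.

The 4-chlorophenyl member's reaction energy less the ethyl member's equals the energy of an exchange on paper, in which the 4-chlorophenyl member's reaction runs forwards and the ethyl member's backwards.

From electronic energy to free energy, +0.7 kcal/mol is the shift of the ethyl member's reaction energy and +2.0 kcal/mol that of the 4-chlorophenyl member's; that takes the difference from -2.2 kcal/mol to -0.9 kcal/mol: a change of 1.3 kcal/mol.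

For this class the count runs over 123 pairs, which draw on 117 reactions: signs aside, the median is 1.2 kcal/mol for a reaction energy's shift and 0.6 kcal/mol for a difference's change, and 1.3 kcal/mol bounds the change in eight pairs out of ten; a lower member can be named in electronic energy in 60 pairs: in free energy the same member is lower in 30, the other in none, and the call is too close in 30; the pairs counted for the class include this pair.

Given a further pair from this class, the difference in electronic energy serves as the estimate in free energy, to within 1.3 kcal/mol eight times out of ten; in 30 of the 60 ranked pairs the lower member stays the same; for a single reaction energy the median shift is 1.2 kcal/mol: at least twice a difference's 0.6 kcal/mol; the accuracy of the harmonic treatment is not what these counts test.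

The rule, applied to this pair, misses by 1.3 kcal/mol, within the 1.3 kcal/mol allowed; in electronic energy the lower reaction energy belongs to the 4-chlorophenyl member; in free energy the call is too close.

How often such an estimate holds was counted on some computed cases of the class; for further cases it may hold less often.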